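In `COC(=O)[C:9]#[N+:1][N-:5]C.Cl[C:3]#[CH:8]>>COC(=O)[c:9]1[n:1][n:5](C)[c:3](Cl)[cH:8]1`, the bonds to be made are C9-C8 and N5-C3, and no bond is broken outright. The step drawn here, read from left to right, is a 1,3-dipolar cycloaddition of a nitrile imine to an alkyne.

One reactant, `C[N-:5][N+:1]#[C:9]C(=O)OC`, contains a chain of three atoms, C9, N1 and N5. C9 is joined to N1 by a triple bond and carries a methyl ester group. N1 bears the formal positive charge and is joined by a single bond to N5. N5 bears the formal negative charge and a methyl group. The other reactant, `[CH:8]#[C:3]Cl`, is an alkyne of two carbon atoms: C3 bears a chlorine atom, C8 bears a hydrogen atom, and the triple bond C8-C3 joins them.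

The ends of the chain are C9 and N5, and the two ends differ. The two carbon atoms of the alkyne differ as well, so two pairings of ends can be drawn. The reaction as drawn takes one of them: C9 is joined to C8, the carbon atom with the hydrogen, and N5 is joined to C3, the carbon atom with the chlorine. The central atom N1 gains no new partner. The ester group, the methyl group on N5, the chlorine atom and the hydrogen atom stay on the atoms that carry them in the reactants, and every atom of both reactants is present in the product.

The product, `COC(=O)[c:9]1[cH:8][c:3](Cl)[n:5](C)[n:1]1`, holds a new five-membered ring, closed by C9-C8 and N5-C3. C9-N1 and C8-C3, each drawn as a triple bond in its reactant, are now ring bonds, and a Kekulé drawing of the ring shows each of them as a double bond. N1-N5 is kept as a ring bond, and the formal charges on N1 and N5 are gone.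

Counted from the separated molecules; in this class two molecules meet at the saddle point; all at B3LYP-D3(BJ)/def2-SVP, geometries and harmonic frequencies too, as ideal gases at 298.15 K and 1 atm each. From electronic to Gibbs free energy a barrier adds three changes: zero-point energy, thermal enthalpy, and entropy times minus the temperature. In electronic energy 3.9 kcal/mol, in free energy 15.3 kcal/mol: this reaction's correction comes to +11.4 kcal/mol. Two molecules become one unit at the saddle point, so free motion turns into vibration: the entropy term alone comes to +11.4 kcal/mol. 108 reactions of the class are counted: their median correction is +12.3 kcal/mol, and four of five run from +11.3 kcal/mol to +13.9 kcal/mol; here it lies inside that range. Among these reactions a correction of +12.3 kcal/mol brought the electronic barrier to the one in free energy, within a margin of 1.6 kcal/mol, in at least four cases in five. Here: 3.9 kcal/mol plus 12.3 kcal/mol makes 16.2 kcal/mol, against 15.3 kcal/mol computed: 0.9 kcal/mol apart, inside the margin.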